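How do I follow this azide and this alkene from the two molecules to the ring, and where on the way does the transition state lie?

Let us start at the reactant end, where every bond is still as drawn, and read the structures slowly. The reaction is `Clc1cccc([N:4]=[N+:3]=[N-:2])c1.CO/[CH:5]=[CH:8]/C=O>>CO[C@H:5]1[N:4](c2cccc(Cl)c2)[N:3]=[N:2][C@@H:8]1C=O`. As drawn, from left to right, this step is a 1,3-dipolar cycloaddition of an azide to an alkene. On the left stands the azide, a chain of three nitrogens. N4 carries the benzene ring with its chlorine, N3 in the middle has the positive formal charge, and N2 at the end has the negative formal charge. Next to it stands the alkene: C5 carries the methoxy group, C8 carries the aldehyde group, and the two carbons are joined by the double bond C5-C8.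

Now compare the two sides of the arrow. On the right, N4 is bonded to C5 and N2 is bonded to C8, so two bonds form: N4-C5 and N2-C8. They close a ring of five atoms in the drawn product: N4, N3, N2, C8 and C5. In that ring, C5-C8 drops to a single bond and N4-N3 drops to a single bond, while the ring's double bond joins N3 and N2. The benzene ring stays on N4, the methoxy group stays on C5 and the aldehyde group stays on C8.

So much for the drawing. For everything that comes from the calculation, unless the sentence names something else, read every energy as electronic energy at B3LYP-D3(BJ)/def2-SVP in the gas phase and every barrier as measured from the complex of the two partners. As for the bonds, by bond order is meant the Wiberg bond order in the IAO basis.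

Take N4 and C5, and then N2 and C8: how far apart do they stand, and what bond order does each pair have? 2% into the stretch of the path in which the bonds change, the electronic energy at B3LYP-D3(BJ)/def2-SVP in the gas phase stands at 11.8 kcal/mol above the complex of the two partners; N4-C5 is 2.45 Å long (bond order 0.07), N2-C8 is 2.69 Å long (0.04).

Now to the thing you asked. Where does the transition state lie? The transition state comes at 46% of the stretch of the path in which the bonds change. How high does it stand? The calculation finds a 21.6 kcal/mol barrier in electronic energy above the complex of the two partners at B3LYP-D3(BJ)/def2-SVP in the gas phase. Right beside it comes a 25.7 kcal/mol barrier in electronic energy above the complex of the two partners at ωB97M-V/def2-TZVP//B3LYP-D3(BJ)/def2-SVP in the gas phase. And is this transition state early or late? Early or late is judged here by the bond orders: on average the two forming bonds have come 37% of their way at the transition state (early under 40%, late over 60%), which makes it early; the place on the way, in per cent of the stretch, is a second measure.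

In the computed transition state, the reacting atoms form a ring of five atoms. It is s-cis: the non-reacting carbonyl group on C8 has its oxygen on the same side of its bond to C8 as the double bond C5-C8. The path has a single stage.

Now return to N4-C5 and N2-C8 and read them once more. 73% into the stretch of the path in which the bonds change, the electronic energy at B3LYP-D3(BJ)/def2-SVP in the gas phase stands at 12.9 kcal/mol above the complex of the two partners; N4-C5 is 1.81 Å long (bond order 0.65), N2-C8 is 1.82 Å long (0.72). From the point at 73% of that stretch the energy has 25.0 kcal/mol yet to fall to the minimum at the product end of the path. The step has a reaction energy of -12.1 kcal/mol in electronic energy between the minima at the two ends of the path at B3LYP-D3(BJ)/def2-SVP in the gas phase.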